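Let me read the drawing. The bromo member is `Br[C:5]([CH:7]=[CH2:2])=[CH2:8].FC(F)[CH:1]=[O:6]>>FC(F)[C@@H:1]1[CH2:2][CH:7]=[C:5](Br)[CH2:8][O:6]1`. The phenylthio member has the diene `C=CC(=C)Sc1ccccc1` in place of `C=CC(=C)Br`, with the aldehyde `O=CC(F)F` unchanged.

I walk the diene chain: C2, C7, C5, C8. The aldehyde carbon is C1, its oxygen is O6, and a difluoromethyl group sits on C1. Two bonds form: C2-C1 and C8-O6. A six-membered ring closes, holding C1, C2, C7, C5, C8 and O6. C1-O6 drops to a single bond. C2-C7 drops to a single bond. C5-C8 drops to a single bond. C7-C5 rises to a double bond.

The one group that varies stands on C5: bromo here, phenylthio there. C5 gains no new bond. It stands next to C8, an atom that does, and C2 sits at the other end of the diene.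

I have three questions. How high is the barrier in each member? What happens at C8-O6, next to the group? What happens at C2-C1, at the other end?

The barrier comes first. Here the level is ωB97M-V/def2-TZVP//B3LYP-D3(BJ)/def2-SVP in the gas phase, energies are told in electronic energy and a barrier is measured from the separated molecules, save where something else is named. Going from the bromo member to the phenylthio member lowers the barrier in electronic energy above the separated molecules at ωB97M-V/def2-TZVP//B3LYP-D3(BJ)/def2-SVP in the gas phase by 3.3 kcal/mol, from 21.3 kcal/mol to 18.0 kcal/mol.

Now I go to each transition state. I take C8-O6 and C2-C1 in one view. The bromo member shows 2.09 Å for C2-C1 and 2.05 Å for C8-O6 at the transition state of the bromo member. The phenylthio member shows 2.05 Å for C2-C1 and 2.08 Å for C8-O6 at the transition state of the phenylthio member.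

I commit to C8-O6 now, the bond beside the changed group. Does it differ between the members, in length or in progress? By bond order is meant the Wiberg bond order in the IAO basis, at B3LYP-D3(BJ)/def2-SVP. The two members are about the same in the C8-O6 distance, the share of its change in bond order that C2-C1 has made and the share of its change in bond order that C8-O6 has made, all at the transition state.

Then C2-C1, the bond at the other end. C2-C1 at the transition state of the phenylthio member, 2.05 Å, is shorter than that bond at the transition state of the bromo member, 2.09 Å.

Where on the path do the two saddle points stand? The transition state is early in both members.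

Where does the step end? The reaction energy in electronic energy between the separate, relaxed molecules of the two sides at ωB97M-V/def2-TZVP//B3LYP-D3(BJ)/def2-SVP in the gas phase for the bromo member, -34.6 kcal/mol, and that for the phenylthio member, -34.3 kcal/mol, are about the same.

I close on the barriers once again, this time with the pair from the geometry's own method: the barrier in electronic energy above the separated molecules at B3LYP-D3(BJ)/def2-SVP in the gas phase for the phenylthio member, 10.1 kcal/mol, is lower than that for the bromo member, 14.4 kcal/mol.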